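Question: how far along its path does the saddle point of this step lie, and where does that place the step among the others of its class?

At the reactant end of the path, before any bond has started to change, there are two separate molecules. The reaction as drawn is `[BH3-:8][NH3+:4].FC(F)(F)c1cccc(C[CH:7]=[O:6])c1>>[BH2:8][NH2:4].FC(F)(F)c1cccc(C[CH2:7][OH:6])c1`. The step drawn here, read from left to right, is a transfer of two hydrogens from an amine borane to a carbonyl group.

The amine borane is `[BH3-:8][NH3+:4]`. Boron B8 and nitrogen N4 are joined directly, B8 is drawn with a negative formal charge and N4 with a positive one, and each of the two atoms carries three hydrogens and nothing else. No carbon group sits on either atom. Of the six hydrogens, two take part in the step: H4 on N4 and H8 on B8.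

The aldehyde is `[O:6]=[CH:7]Cc1cccc(C(F)(F)F)c1`. C7 is its carbonyl carbon, double-bonded to O6. C7 bears one hydrogen of its own, and its remaining bond goes to a methylene group. That methylene group links C7 to a benzene ring, and the ring carries a trifluoromethyl group meta to the methylene group. The ring is thus separated from C7 by one methylene carbon. O6 is bonded to C7 alone.

Now the changes, read off the two sides of the arrow. H4 moves from nitrogen to oxygen: H4-N4 breaks and H4-O6 forms. H8 moves from boron to carbon: B8-H8 breaks and H8-C7 forms. Two bonds form and two break, all in the same step, and six named atoms carry the change: B8, N4, H4, H8, C7 and O6. C7-O6 drops to a single bond. C7 now bears two hydrogens, the former H8 and the one it had, and O6 bears the former H4. The aldehyde has become the primary alcohol `OCCc1cccc(C(F)(F)F)c1`, in which the methylene group, the ring and the trifluoromethyl group stand as they did. On the other side B8 and N4 keep two hydrogens each and the formal charges are gone, which leaves `[BH2:8][NH2:4]`. B8-N4 is drawn as a single bond on both sides of the arrow.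

Energies are electronic, at B3LYP-D3(BJ)/def2-SVP in the gas phase, counted from the complex of the two partners; how far a bond has come means the share made of its change in Wiberg bond order between the path's two ends. The step has a barrier of 7.6 kcal/mol and a reaction energy of -19.4 kcal/mol. The saddle point in numbers: H4-O6 1.40 Å (bond order 0.26), H8-C7 1.39 Å (bond order 0.43), H4-N4 1.13 Å (bond order 0.63) and B8-H8 1.38 Å (bond order 0.51). The 97 steps of its class, computed alike, have a median of 38% for how far the four forming and breaking bonds have come at the saddle point, and eight of ten lie between 35% and 41%; here it is 37% on the mean: this step lies inside that span. These steps split at their median reaction energy, -15.3 kcal/mol: the more downhill half has its saddle points at a median of 38%, the other half at 39%: in this class the two halves do not part clearly; this step is of the more downhill half. The 87 classes computed alike, cut in three by their median reaction energies: in the most downhill third (-107.9 kcal/mol to -31.5 kcal/mol) the classes' saddle points lie at a median of 27%, in the middle third at 39%, in the third at the uphill end (-9.5 kcal/mol to +39.7 kcal/mol) at 51%; this step's class, at -15.3 kcal/mol, is of the middle third; for related steps textbooks know this direction, the more downhill the earlier the saddle point, as the Hammond postulate.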